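`CN(C)C(=O)C[S:4][O:8][CH2:5][C:9]#[CH:1]`

Five atoms, S4, O8, C5, C9 and C1, make up the ring in which the bonds change at the transition state of this step: `CN(C)C(=O)C[S:4][O:8][CH2:5][C:9]#[CH:1]>>CN(C)C(=O)C[S@@:4]([CH:1]=[C:9]=[CH2:5])=[O:8]`. Read the two sides of the arrow. C1-S4 forms and C5-O8 breaks. C9-C5 rises to a double bond, O8-S4 rises to a double bond, and C1-C9 drops from a triple to a double bond. The group bearing the dimethylamide sits on S4 and stays outside the ring. As drawn, from left to right, this step is a [2,3]-sigmatropic rearrangement of a propargylic sulfenate to an allenyl sulfoxide.

How high is the barrier of this step? A sceptic asks what that question leaves open. Which kind of energy is meant, counted from which zero, at which level, in which medium? Here, energies are given in electronic energy at ωB97M-V/def2-TZVP//B3LYP-D3(BJ)/def2-SVP in the gas phase, unless something else is named, and a barrier is counted from the reactant at its lowest located minimum. On that footing the saddle point stands at a 23.8 kcal/mol barrier in electronic energy above the reactant at its lowest located minimum at ωB97M-V/def2-TZVP//B3LYP-D3(BJ)/def2-SVP in the gas phase.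

What has to be added to a bare electronic energy? With the vibrational zero point included, the calculation has a 22.4 kcal/mol barrier in electronic energy with zero-point energy above the reactant at its lowest located minimum at ωB97M-V/def2-TZVP//B3LYP-D3(BJ)/def2-SVP in the gas phase. The enthalpy of activation is the difference in enthalpy between the saddle point and the reactant. For that quantity the computed value is a 21.9 kcal/mol barrier in enthalpy above the reactant at its lowest located minimum at ωB97M-V/def2-TZVP//B3LYP-D3(BJ)/def2-SVP in the gas phase. Free energy comes next, with a 24.0 kcal/mol barrier in free energy (harmonic, 1 atm) above the reactant at its lowest located minimum at ωB97M-V/def2-TZVP//B3LYP-D3(BJ)/def2-SVP in the gas phase. Does the treatment of the low modes matter? Handled after Grimme, they give a 23.3 kcal/mol barrier in free energy (low modes after Grimme, 1 atm) above the reactant at its lowest located minimum at ωB97M-V/def2-TZVP//B3LYP-D3(BJ)/def2-SVP in the gas phase. And the standard state? The harmonic treatment then stands at a 24.0 kcal/mol barrier in free energy (harmonic, 1 M) above the reactant at its lowest located minimum at ωB97M-V/def2-TZVP//B3LYP-D3(BJ)/def2-SVP in the gas phase, and the treatment after Grimme at a 23.3 kcal/mol barrier in free energy (low modes after Grimme, 1 M) above the reactant at its lowest located minimum at ωB97M-V/def2-TZVP//B3LYP-D3(BJ)/def2-SVP in the gas phase.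

What happens when the functional changes and the structures stay? Side by side, keeping the structures of the saddle point and of the minima on both sides as B3LYP-D3(BJ)/def2-SVP gave them, the barrier in electronic energy above the reactant at its lowest located minimum in the gas phase is 21.1 kcal/mol at B3LYP-D3(BJ)/def2-SVP, 28.4 kcal/mol at M06-2X/6-31G(d), 22.7 kcal/mol at PBE0-D3(BJ)/def2-SVP, 28.1 kcal/mol at ωB97X-D/def2-SVP and 23.8 kcal/mol at ωB97M-V/def2-TZVP. How large is each shift against the level that made the geometries? For the first comparison, in electronic energy in the gas phase, the change from B3LYP-D3(BJ)/def2-SVP to PBE0-D3(BJ)/def2-SVP//B3LYP-D3(BJ)/def2-SVP raises the barrier, counted from the reactant at its lowest located minimum, by 1.6 kcal/mol. For the second, in electronic energy in the gas phase, the change from B3LYP-D3(BJ)/def2-SVP to ωB97X-D/def2-SVP//B3LYP-D3(BJ)/def2-SVP raises the barrier, counted from the reactant at its lowest located minimum, by 7.0 kcal/mol. For the third, in electronic energy in the gas phase, the change from B3LYP-D3(BJ)/def2-SVP to M06-2X/6-31G(d)//B3LYP-D3(BJ)/def2-SVP raises the barrier, counted from the reactant at its lowest located minimum, by 7.3 kcal/mol.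

What does a continuum around the molecule do to the barrier? In one polar medium, going from the gas phase to a conductor-like polarizable continuum model of acetonitrile at B3LYP-D3(BJ)/def2-SVP, in electronic energy, moves the barrier, counted from the reactant at its lowest located minimum, by 0.4 kcal/mol, which counts as about the same. With a second model of it, going from the gas phase to the SMD (solvation model based on density) continuum model of acetonitrile at B3LYP-D3(BJ)/def2-SVP, in electronic energy, moves the barrier, counted from the reactant at its lowest located minimum, by 0.3 kcal/mol, which counts as about the same. For the other solvent, going from the gas phase to a conductor-like polarizable continuum model of toluene at B3LYP-D3(BJ)/def2-SVP, in electronic energy, moves the barrier, counted from the reactant at its lowest located minimum, by 0.2 kcal/mol, which counts as about the same. Its second model completes the comparison: going from the gas phase to the SMD (solvation model based on density) continuum model of toluene at B3LYP-D3(BJ)/def2-SVP, in electronic energy, moves the barrier, counted from the reactant at its lowest located minimum, by 0.0 kcal/mol, which counts as about the same.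

Where does the step lead? It has a reaction energy in electronic energy between the minima at the two ends of the path at ωB97M-V/def2-TZVP//B3LYP-D3(BJ)/def2-SVP in the gas phase that comes to -5.6 kcal/mol. It also has a reaction energy in electronic energy between the minima at the two ends of the path at B3LYP-D3(BJ)/def2-SVP in the gas phase that comes to 2.2 kcal/mol.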